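`c1cc(ccc1[C@@H]([CH2:7])N1C(c2ccc(cc2C1=O)C(O)=O)=O)-c1ccccc1.COC([CH:1]=[CH2:4])=O`

Which bonds are made and broken is read from the labels C7, C4 and C1 in `c1cc(ccc1[C@@H]([CH2:7])N1C(c2ccc(cc2C1=O)C(O)=O)=O)-c1ccccc1.COC([CH:1]=[CH2:4])=O>>[CH:1](C(OC)=O)[CH2:4][CH2:7][C@H](c1ccc(cc1)-c1ccccc1)N1C(=O)c2ccc(C(O)=O)cc2C1=O`. C7-C4 forms, and it is the one new bond. C4-C1 becomes a single bond. No bond is drawn as breaking.

As drawn, the step is an addition of a carbon radical to an alkene with an acceptor group.

What sits on the reacting atoms? In the substrate, C7 is a methylene end carrying the unpaired electron. It is joined to a stereocentre that bears a biphenyl group and the nitrogen of a cyclic imide, and the benzene ring of that imide carries a carboxylic acid group. In the methyl acrylate, C4 is the bare methylene end of the alkene, and C1 carries the ester group. In the product the radical centre stands on C1, beside the ester group.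

Two questions on the geometry are open. How close do C7 and C4 come at the transition state, and what has happened there to the alkene bond? The optimised transition state has C7-C4 of length 2.34 Å at the saddle point, set beside C7-C4 at 1.54 Å at the path's end.

The alkene bond comes next. For this bond the computation returns a C4-C1 length of 1.33 Å at the start of the path, then C4-C1 at 1.35 Å at the saddle, then C4-C1 at 1.48 Å at the product end of the path.

How high does the barrier lie, and what is the energy of the whole step? Behind geometries and energies stands OrbMol v2, a neural network potential. For these energies, the zero is the complex of the two partners, with gas-phase electronic energy. The computation yields a barrier that comes to 3.9 kcal/mol. The whole step carries a -30.6 kcal/mol reaction energy from start to end of the path. One conformer and arrangement of the partners was followed, and a lower one may exist. The potential stands in for ωB97M-V in def2-TZVPD.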